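In the reaction `CN(C)C(=O)[C:7]1=[CH:5][C@@H:6](C)[O:4][C:9](=O)[CH2:1]1>>CN(C)C(=O)[C:7](/[CH:5]=[CH:6]/C)=[CH2:1].O=[C:9]=[O:4]`, a dimethylamide group sits on the alkene carbon C7, a methyl group sits on C6, which also bears the ring oxygen O4, and the methylene C1 links C7 to the carbonyl carbon C9. The reactant is a six-membered lactone. The step drawn here, read from left to right, is a retro-hetero-Diels-Alder loss of carbon dioxide from a 3,6-dihydro-2-pyranone to a diene. As drawn, two bonds break, C1-C9 and C6-O4. C1-C7 and C5-C6 rise to double bonds, C7-C5 drops to a single bond, and O4-C9 rises to a double bond. C9 departs with its two oxygens as carbon dioxide, and C1 becomes the methylene end of the diene.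

The forecaster pictured one cyclic transition state with six electrons moving around the ring. The forecaster reasoned that two sigma bonds would have to be well broken before the new pi bonds were formed. It judged that the dimethylamide group would neither help nor hinder much. The methyl group on C6 should help a little. These costs were expected to set the height of the barrier. For the reaction energy, the forecaster reasoned that the conjugated diene and the strong second double bond of carbon dioxide would repay the two lost single bonds. It expected the step to run downhill in electronic energy.

Unless something else is named, an energy here is an electronic energy at ωB97M-V/def2-TZVP on geometries from B3LYP-D3(BJ)/def2-SVP in the gas phase, and a barrier is counted from the reactant at its lowest located minimum. The calculation arrives at a 39.8 kcal/mol barrier in electronic energy above the reactant at its lowest located minimum at ωB97M-V/def2-TZVP//B3LYP-D3(BJ)/def2-SVP in the gas phase. The blind forecast of 40.0 kcal/mol for the barrier in electronic energy above the reactant at its lowest located minimum at ωB97M-V/def2-TZVP//B3LYP-D3(BJ)/def2-SVP in the gas phase came out 0.2 kcal/mol too high, which counts as a hit.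

That figure is one of several correct ways to quote this saddle point. Zero-point energy comes next, giving a 37.3 kcal/mol barrier in electronic energy with zero-point energy above the reactant at its lowest located minimum at ωB97M-V/def2-TZVP//B3LYP-D3(BJ)/def2-SVP in the gas phase. Enthalpy is the following kind, with a 37.5 kcal/mol barrier in enthalpy above the reactant at its lowest located minimum at ωB97M-V/def2-TZVP//B3LYP-D3(BJ)/def2-SVP in the gas phase. Free energy brings a 37.4 kcal/mol barrier in free energy (harmonic, 1 atm) above the reactant at its lowest located minimum at ωB97M-V/def2-TZVP//B3LYP-D3(BJ)/def2-SVP in the gas phase. The treatment of the low modes yields a 37.1 kcal/mol barrier in free energy (low modes after Grimme, 1 atm) above the reactant at its lowest located minimum at ωB97M-V/def2-TZVP//B3LYP-D3(BJ)/def2-SVP in the gas phase. Going from electronic energy to free energy (low modes after Grimme, 1 atm) at B3LYP-D3(BJ)/def2-SVP in the gas phase lowers the barrier, counted from the reactant at its lowest located minimum, by 2.7 kcal/mol.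

The standard state of a free energy names the fixed pressure or, for a dissolved species, the fixed concentration to which each molecule is referred. On the molar scale, the harmonic treatment stands at a 37.4 kcal/mol barrier in free energy (harmonic, 1 M) above the reactant at its lowest located minimum at ωB97M-V/def2-TZVP//B3LYP-D3(BJ)/def2-SVP in the gas phase. The treatment of the low modes on that scale comes to a 37.1 kcal/mol barrier in free energy (low modes after Grimme, 1 M) above the reactant at its lowest located minimum at ωB97M-V/def2-TZVP//B3LYP-D3(BJ)/def2-SVP in the gas phase.

The level of theory is the remaining variable. Keeping the structures of the saddle point and of the minima on both sides as B3LYP-D3(BJ)/def2-SVP gave them, the barrier in electronic energy above the reactant at its lowest located minimum in the gas phase is 33.1 kcal/mol at B3LYP-D3(BJ)/def2-SVP, 38.3 kcal/mol at PBE0-D3(BJ)/def2-SVP, 37.0 kcal/mol at ωB97X-D/6-311+G(d,p), 37.9 kcal/mol at ωB97X-D/def2-TZVP and 39.8 kcal/mol at ωB97M-V/def2-TZVP. In electronic energy in the gas phase, the change from B3LYP-D3(BJ)/def2-SVP to PBE0-D3(BJ)/def2-SVP//B3LYP-D3(BJ)/def2-SVP raises the barrier, counted from the reactant at its lowest located minimum, by 5.2 kcal/mol. On the same footing, in electronic energy in the gas phase, the change from B3LYP-D3(BJ)/def2-SVP to ωB97X-D/6-311+G(d,p)//B3LYP-D3(BJ)/def2-SVP raises the barrier, counted from the reactant at its lowest located minimum, by 3.9 kcal/mol. Likewise, in electronic energy in the gas phase, the change from B3LYP-D3(BJ)/def2-SVP to ωB97X-D/def2-TZVP//B3LYP-D3(BJ)/def2-SVP raises the barrier, counted from the reactant at its lowest located minimum, by 4.9 kcal/mol.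

What remains is where the step leads. The step ends with a 0.9 kcal/mol reaction energy in electronic energy between the minima at the two ends of the path at B3LYP-D3(BJ)/def2-SVP in the gas phase. The path also shows a 2.6 kcal/mol reaction energy in electronic energy between the minima at the two ends of the path at ωB97M-V/def2-TZVP//B3LYP-D3(BJ)/def2-SVP in the gas phase. The products stand at a 3.4 kcal/mol reaction energy in electronic energy between the separate, relaxed molecules of the two sides at ωB97M-V/def2-TZVP//B3LYP-D3(BJ)/def2-SVP in the gas phase. The blind forecast of -6.0 kcal/mol for the reaction energy in electronic energy between the separate, relaxed molecules of the two sides at ωB97M-V/def2-TZVP//B3LYP-D3(BJ)/def2-SVP in the gas phase came out 9.4 kcal/mol too low.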